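Which groups stand on the reacting atoms of these two molecules, and which bonds change between them?

Read it from the drawing: `CCC(=O)c1cccc([C:3]#[N+:4][S-:6])c1.Br[C:1]#[CH:9]>>CCC(=O)c1cccc(-[c:3]2[n:4][s:6][c:1](Br)[cH:9]2)c1`. The step drawn here, read from left to right, is a 1,3-dipolar cycloaddition of a nitrile sulfide to an alkyne.

Start with the nitrile sulfide, `CCC(=O)c1cccc([C:3]#[N+:4][S-:6])c1`. Its C3 carries a benzene ring, and that ring bears a propanoyl group, a ketone with an ethyl chain, meta to C3. A triple bond joins C3 to N4, which has a formal positive charge. N4 is joined to S6, which has a formal negative charge and carries no further substituent. The alkyne, `Br[C:1]#[CH:9]`, has two carbons: C1 carries the bromine, C9 carries the hydrogen, and a triple bond joins them.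

Two bonds form. C3-C9 joins the aryl-bearing carbon to the hydrogen-bearing alkyne carbon, and S6-C1 joins sulfur to the bromine-bearing alkyne carbon. C3-N4 and C9-C1, both drawn triple in the reactants, are drawn as bonds of a new ring in the product, `CCC(=O)c1cccc(-[c:3]2[n:4][s:6][c:1](Br)[cH:9]2)c1`, and the formal charges on N4 and S6 are gone. That new ring is an isothiazole, five-membered, with one sulfur, one nitrogen and three carbons.

All barriers rest on electronic energies from B3LYP-D3(BJ)/def2-SVP; every barrier is taken from the separated molecules; a solvent model enters by single points alone, on the geometries optimised in the gas phase. The barrier of this step is 7.9 kcal/mol in the gas phase, 9.0 kcal/mol in a conductor-like polarizable continuum model of toluene; that makes a shift of +1.1 kcal/mol. Among the steps counted for the class, 413 in all, the shifts centre on a median of +1.3 kcal/mol, with eight of ten inside +1.0 kcal/mol to +2.0 kcal/mol; this step, itself counted, lies within that span. If a further step of this class is in question, the barrier in the gas phase plus 1.3 kcal/mol serves as the estimate of the one in the conductor-like model of toluene, in most cases within 0.7 kcal/mol, the span's greatest distance from the median; the margin takes up the spread of the shift: how near a continuum model comes to a real solvent is another matter; more than half of the median shift is margin here (0.7 kcal/mol of 1.3 kcal/mol): the direction carries to a further step, the size much less so. Taking this step as the case, 7.9 kcal/mol plus 1.3 kcal/mol is 9.2 kcal/mol, and the calculation in the conductor-like model of toluene has 9.0 kcal/mol; the two lie 0.2 kcal/mol apart, inside the margin; had nothing been added, 1.1 kcal/mol would lie between the two.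

How often such an estimate holds was counted on some computed cases of the class; for further cases it may hold less often.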